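As drawn, `c1ccc([N+:5](=[CH2:9])[O-:6])cc1.C/[CH:2]=[CH:3]/C(F)(F)F>>C[C@H:2]1[CH2:9][N:5](c2ccccc2)[O:6][C@@H:3]1C(F)(F)F` puts a phenyl ring on N5, which also carries O6 and the methylene end C9, while the alkene carbons C2 and C3 carry a methyl group and a trifluoromethyl group respectively. In the product, C9-C2 and O6-C3 are new bonds, and they close a ring of five atoms: C2, C9, N5, O6 and C3. C9-N5 drops to a single bond, and C2-C3 drops to a single bond.

As drawn, from left to right, this step is a 1,3-dipolar cycloaddition of a nitrone to an alkene.

From the structures one would expect the electron-poor alkene to help the step by narrowing an orbital gap. Against this, the forecaster reasoned that substitution at both alkene carbons would slow the addition. It also expected the methyl group to slow attack at C2. The phenyl ring on N5 was thought to give up part of its conjugation along the way. For the energy of the whole step, the forecaster reasoned that exchanging two pi bonds for two sigma bonds should release energy, and it thought that the substitution and the new ring should temper this.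

The setting, unless another is named: electronic energy, ωB97M-V/def2-TZVP//B3LYP-D3(BJ)/def2-SVP, the gas phase, with a barrier measured from the separated molecules. This step's numbers are for its exo transition state, which lies above the endo one. Endo and exo go by the alkene's methyl group here, and not by its trifluoromethyl group.

The calculation places the saddle point at a 10.7 kcal/mol barrier at ωB97M-V/def2-TZVP//B3LYP-D3(BJ)/def2-SVP in the gas phase, in electronic energy, above the separated molecules. The blind forecast of 14.0 kcal/mol for the barrier in electronic energy above the separated molecules at ωB97M-V/def2-TZVP//B3LYP-D3(BJ)/def2-SVP in the gas phase came out 3.3 kcal/mol too high.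

The bare electronic energy is only the first of several ways to quote this saddle point. Zero-point energy is the energy of vibration that every molecule retains even at absolute zero. With that term included, the calculation has a 12.2 kcal/mol barrier at ωB97M-V/def2-TZVP//B3LYP-D3(BJ)/def2-SVP in the gas phase, in electronic energy with zero-point energy, above the separated molecules. Enthalpy brings an 11.6 kcal/mol barrier at ωB97M-V/def2-TZVP//B3LYP-D3(BJ)/def2-SVP in the gas phase, in enthalpy, above the separated molecules. At B3LYP-D3(BJ)/def2-SVP in the gas phase, enthalpy in place of electronic energy moves the barrier, counted from the separated molecules, by 0.9 kcal/mol: the two values count as about the same.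

Free energy opens a different scale, with a 25.8 kcal/mol barrier at ωB97M-V/def2-TZVP//B3LYP-D3(BJ)/def2-SVP in the gas phase, in free energy (harmonic, 1 atm), above the separated molecules. A separate treatment of the low modes brings a 26.7 kcal/mol barrier at ωB97M-V/def2-TZVP//B3LYP-D3(BJ)/def2-SVP in the gas phase, in free energy (low modes after Grimme, 1 atm), above the separated molecules. The harmonic treatment at the other standard state yields a 23.9 kcal/mol barrier at ωB97M-V/def2-TZVP//B3LYP-D3(BJ)/def2-SVP in the gas phase, in free energy (harmonic, 1 M), above the separated molecules. With the low modes and the standard state both changed, the figure is a 24.8 kcal/mol barrier at ωB97M-V/def2-TZVP//B3LYP-D3(BJ)/def2-SVP in the gas phase, in free energy (low modes after Grimme, 1 M), above the separated molecules.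

What remains is where the step leads. The path runs to a -34.0 kcal/mol reaction energy at ωB97M-V/def2-TZVP//B3LYP-D3(BJ)/def2-SVP in the gas phase, in electronic energy, between the minima at the two ends of the path. Beside it stands a -29.8 kcal/mol reaction energy at B3LYP-D3(BJ)/def2-SVP in the gas phase, in electronic energy, between the minima at the two ends of the path. The separated molecules give a -37.7 kcal/mol reaction energy at ωB97M-V/def2-TZVP//B3LYP-D3(BJ)/def2-SVP in the gas phase, in electronic energy, between the separate, relaxed molecules of the two sides. The blind forecast of -30.0 kcal/mol for the reaction energy in electronic energy between the separate, relaxed molecules of the two sides at ωB97M-V/def2-TZVP//B3LYP-D3(BJ)/def2-SVP in the gas phase came out 7.7 kcal/mol too high.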